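Where on the path of the step `N#CC[N:5]=[N+:2]=[N-:1].CC[C:8]#[C:7]C>>CC[c:8]1[n:5](CC#N)[n:2][n:1][c:7]1C` does the saddle point lie, and how does that position go with the reaction energy, inside its class and from class to class?

Two bonds have to be made, N5-C8 and N1-C7, and two others, N2-N1 and C8-C7, go down in bond order. As drawn, from left to right, this step is a 1,3-dipolar cycloaddition of an azide to an alkyne.

The azide is a chain of three nitrogens, N5, N2 and N1, attached to a methylene carbon, and that carbon carries a cyano group. As drawn, N5 is the nitrogen bonded to the methylene carbon, N2 is the central nitrogen with the formal positive charge, and N1 is the terminal nitrogen with the formal negative charge. The alkyne is an open chain of five carbons with its triple bond between C8 and C7. C8 bears an ethyl group and C7 bears a methyl group, so the two alkyne carbons differ, and neither carries a hydrogen. Neither reactant holds a ring, and no bond is drawn as breaking in this step.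

The step joins the two ends of the azide chain to the two alkyne carbons. N5, the substituted end, bonds to C8, the carbon with the ethyl group, and N1, the unsubstituted end, bonds to C7, the carbon with the methyl group. The product is a triazole, a five-membered ring of three nitrogens and two carbons, in the sequence N5, N2, N1, C7, C8. C8-C7 is drawn as a triple bond in the alkyne and as a ring bond in the triazole. N2-N1 is drawn as a double bond in the azide and as a ring bond in the triazole. In the triazole, N5 keeps the methylene carbon with its cyano group, C8 keeps the ethyl group and C7 keeps the methyl group. The ethyl group therefore stands on the ring carbon next to the substituted nitrogen, and the methyl group on the ring carbon next to N1. The product holds all the atoms of both reactants.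

How far a bond has come means the share that it has made of its change in Wiberg bond order between the path's two ends; energies are electronic, at B3LYP-D3(BJ)/def2-SVP, in the gas phase, counted from the complex of the two partners. The barrier comes to 19.2 kcal/mol, the reaction energy to -66.8 kcal/mol. At the saddle point N5-C8 measures 2.26 Å (bond order 0.24) and N1-C7 measures 2.16 Å (bond order 0.30). There the two forming bonds have come 21% of their way on the mean; in its class, 145 steps computed alike, the median is 22% and eight of ten lie between 21% and 24%: this step lies at the lower edge of that span. These steps split at their median reaction energy, -66.6 kcal/mol: the more downhill half has its saddle points at a median of 21%, the other half at 22%: in this class the two halves do not part clearly; this step is of the more downhill half. Three classes computed alike, in the order of their median reaction energies, each with that median and with the median of how far the bonds have come at its saddle points: this step's own class, 145 steps: -66.6 kcal/mol, 22%; 53 steps of the kind a [2+2] cycloaddition of a ketene with an alkene to a cyclobutanone: -28.4 kcal/mol, 41%; 45 steps of the kind a loss of dihydrogen from a cyclohexa-1,4-diene to an arene: -3.4 kcal/mol, 47%.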